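To see which bonds have to be made and broken, start from the reaction as drawn: `C[C-:2]=[N+:8]=[C:4](N)[CH2:9][CH3:5]>>C[C:2](=[N:8][C:4](N)=[CH2:9])[CH3:5]`. A class here gathers steps in which the same bonds change; in this step a carbon-carbon bond forms, a carbon-carbon bond breaks, a carbon-carbon single bond becomes a double bond and a carbon-nitrogen double bond becomes a single bond; its fellow members are steps that start from one molecule, from a public data set, recomputed here. In the steps of one class the same bonds change and the same ones share an atom; the members have at most 9 non-hydrogen atoms.

The bond to make is C5-C2 and the bond to break is C5-C9, and the two share the methyl carbon C5. The reactant is a single open-chain molecule built on the three-atom run C2, N8, C4, with two double bonds drawn through N8. C2 stands at one end of that run: it bears a methyl group and the formal negative charge, and it carries no hydrogen. N8 in the middle bears the formal positive charge and has no further substituent. C4 at the other end bears an amino group and an ethyl group, whose methylene carbon is C9 and whose methyl carbon is C5. C9 carries two hydrogens and C5 carries three. In the same step C4-C9 rises to a double bond and C4-N8 drops to a single bond. In the product C2 bears two methyl groups, C5 among them, C9 is a terminal methylene on C4, and the formal charges of C2 and N8 are gone.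

Measured from the minimum at the reactant end of the path, the two barriers share one level, B3LYP-D3(BJ)/def2-SVP in the gas phase, which also gave geometries and harmonic frequencies; in this class one molecule passes through the saddle point. The energy that vibrations keep at absolute zero, the zero-point energy, differs between starting point and saddle point: that difference is added to the electronic barrier. This step has an electronic barrier of 57.3 kcal/mol; with zero-point energy it stands at 55.2 kcal/mol: a correction of -2.1 kcal/mol. 35 of this class's steps give a median correction of -2.0 kcal/mol; their middle four fifths span -2.3 kcal/mol to -0.6 kcal/mol; the step told here lies inside that range. A margin of 1.4 kcal/mol around the electronic barrier less 2.0 kcal/mol took in at least four in five of these steps: keep it for a further step. Applied here the rule yields 55.3 kcal/mol, the calculation 55.2 kcal/mol; that leaves 0.1 kcal/mol, which is inside the margin.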